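What did the forecaster have to go on? It had the drawn structures, the list of bonds that change, and the boat shape asked of the saddle point. It had no length, no bond order and no energy from the calculation.

The reactant is `CCO/[CH:7]=[CH:9]\[O:3][CH2:5]/[CH:4]=[CH:2]/C` and the product is `CCO[C@@H:7]([C@H:2](C)[CH:4]=[CH2:5])[CH:9]=[O:3]`. The drawing alone says what must happen. C7-C2 forms. O3-C5 breaks. C9-O3 rises to a double bond and C5-C4 rises to a double bond. C7-C9 drops to a single bond and C4-C2 drops to a single bond. The six atoms C7, C9, O3, C5, C4 and C2 make up the ring in which all of this takes place. An ethoxy group stands on C7 and a methyl group on C2.

The forecaster reasoned that the ethoxy oxygen on C7 would push electron density into the vinyl ether part and so bring the barrier down a little. It thought that the same group would tighten the forming carbon-carbon contact. The methyl group on C2 was expected to cost something, though not much. The forecaster argued that a boat would pay an eclipsing penalty against a chair, and that the barrier should be set accordingly. For the geometry the forecaster expected the breaking carbon-oxygen bond to be further advanced than the forming carbon-carbon bond. It reasoned that both distances would lie away from their values in reactant and product, so the saddle point should be balanced between the two sides.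

What has to be known before anything else? The distances across the two gaps in the ring. At the new carbon-carbon contact the optimised structure has C7-C2 measuring 2.55 Å at the transition state, against C7-C2 measuring 1.56 Å at the product end of the path. The blind forecast of 2.25 Å for C7-C2 at the transition state is 0.30 Å shorter than the calculated value. At the ether link the same structure shows O3-C5 measuring 2.13 Å, against O3-C5 measuring 1.43 Å at the reactant end of the path. On this second distance, the blind forecast of 1.95 Å for O3-C5 at the transition state is 0.18 Å shorter than the calculated value.

A length says where the atoms are; how far has each bond come? A convention is needed here: by bond order is meant the Wiberg bond order in the IAO basis, by charge the IAO charge, at B3LYP-D3(BJ)/def2-SVP. For the new bond, C7-C2 stands at 23% of its change in bond order at the transition state, and for the ether link, O3-C5 stands at 68% of its change in bond order. On average the two forming and breaking bonds stand at 45% of their change in bond order. As to where the saddle point lies along the path, the blind forecast that the transition state would be central holds: the saddle point is central.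

How high is the climb? The terms of the answer come beforehand: barriers are counted from the reactant at its lowest located minimum; unless something else is named they are given in enthalpy, in the gas phase, at ωB97M-V/def2-TZVP//B3LYP-D3(BJ)/def2-SVP. The calculation gives a barrier in enthalpy above the reactant at its lowest located minimum at ωB97M-V/def2-TZVP//B3LYP-D3(BJ)/def2-SVP in the gas phase that comes to 32.0 kcal/mol. The blind forecast of 32.0 kcal/mol for the barrier in enthalpy above the reactant at its lowest located minimum at ωB97M-V/def2-TZVP//B3LYP-D3(BJ)/def2-SVP in the gas phase is exactly the calculated value and counts as a hit.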